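The forecaster could see the two drawn structures, the list of bonds that change, and the method to be used. It could see no energy, no length and no geometry from the calculation. The reactant is `C/[C:2](N)=[N:7]/N[C:8](=O)[OH:9]` and the product is `C[C@:2](N)([N:7]1N[C:8]1=O)[OH:9]`.

What do the structures alone say? In the reactant the hydroxyl oxygen O9 sits on the carboxyl carbon C8, and C2 is drawn with a double bond to N7. In the product O9 sits on C2, and N7 is joined to C8 in a ring of three atoms that also holds the other nitrogen. C8-N7 forms, C2-O9 forms, and C8-O9 breaks. The bond C2-N7 drops to a single bond. The reacting atoms C2, N7, C8 and O9 make up a ring of four atoms at the transition state. The methyl and amino groups on C2 are the same on both sides, and so is the carbonyl oxygen on C8.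

How high would the barrier be? The forecaster reasoned that a strong single bond from a carboxyl carbon to oxygen has to be given up. It thought that the hydroxyl oxygen would leave poorly without assistance. The forecaster argued that the small ring being made should be costly and that the four-membered arrangement would force the changing bonds into an awkward geometry. From this it expected a barrier of the kind that belongs to rearrangements which break a strong bond while building a small ring.

Where would the saddle point lie? The forecaster judged that the product should stand above the reactant in energy. It concluded that the transition state would be late. The forecaster pictured C8-O9 as stretched and expected C2-O9 to be fairly short already.

Now to the calculated geometry, beginning with the oxygen that migrates. At the product end the new bond is found with C2-O9 measuring 1.43 Å at the product end of the path. At the saddle point the calculation gives C2-O9 measuring 1.94 Å at the transition state. On this length: the forecast of 1.85 Å for C2-O9 came out 0.09 Å too short, which counts as a hit.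

How far has O9 left its old carbon? The calculation starts from C8-O9 measuring 1.36 Å at the reactant end of the path. At the saddle point it gives C8-O9 measuring 1.81 Å at the transition state. On this length: the forecast of 1.95 Å for C8-O9 came out 0.14 Å too long, which counts as a hit. Setting the two distances to O9 side by side, C8-O9 at the transition state, 1.81 Å, is shorter than C2-O9, 1.94 Å.

What about the ring closure? The calculation gives C8-N7 measuring 1.52 Å at the transition state, against C8-N7 measuring 1.37 Å at the product end of the path.

How far has each bond come? A word on the measures is needed here: the charges are IAO charges and the bond orders are of Wiberg's kind, in the IAO basis, at B3LYP-D3(BJ)/def2-SVP. By these measures C8-N7 stands at 69% of its change in bond order at the transition state, and C2-O9 stands at 38% of its change in bond order. For the bond that is given up, C8-O9 stands at 57% of its change in bond order. Between the two new bonds, at the transition state, C8-N7 is further along than C2-O9. The calculation also gives a C2-N7 bond order of 1.16 at the transition state. Over the whole set, on average the three forming and breaking bonds stand at 55% of their change in bond order. On the position of the saddle point: the blind forecast that the transition state would be late does not hold: the saddle point is central.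

Does the change happen in one go? According to the calculation, the path has a single stage, and it gives a synchronicity of 0.85 at the transition state.

What does the step cost? The convention comes beforehand: energies are given in electronic energy at ωB97M-V/def2-TZVP//B3LYP-D3(BJ)/def2-SVP in the gas phase, unless something else is named, and a barrier is counted from the minimum at the reactant end of the path. For the two ends the calculation gives a reaction energy of 46.5 kcal/mol in electronic energy between the minima at the two ends of the path at ωB97M-V/def2-TZVP//B3LYP-D3(BJ)/def2-SVP in the gas phase. For the climb it gives an 82.2 kcal/mol barrier in electronic energy above the minimum at the reactant end of the path at ωB97M-V/def2-TZVP//B3LYP-D3(BJ)/def2-SVP in the gas phase. On the barrier: the blind forecast of 58.0 kcal/mol for the barrier in electronic energy above the minimum at the reactant end of the path at ωB97M-V/def2-TZVP//B3LYP-D3(BJ)/def2-SVP in the gas phase came out 24.2 kcal/mol too low.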